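`C[C@@H:8]1[CH:4]=[C:5](C(=O)C(F)(F)F)[CH2:3][N:1]=[N:2]1>>C/[CH:8]=[CH:4]\[C:5](C(=O)C(F)(F)F)=[CH2:3].[N:1]#[N:2]`

`C[C@@H:8]1[CH:4]=[C:5](C2CC2)[CH2:3][N:1]=[N:2]1>>C/[CH:8]=[CH:4]\[C:5](C1CC1)=[CH2:3].[N:1]#[N:2]`

The two reactions shown share their class: either one, taken from left to right as drawn, is a retro-Diels-Alder loss of dinitrogen from a 3,6-dihydropyridazine to a diene.

One group separates the two structures: the trifluoroacetyl member carries a trifluoroacetyl group on C5, and the cyclopropyl member carries a cyclopropyl group there. The left-hand side of each reaction holds one molecule, a six-membered ring with two adjacent nitrogen atoms in it. The right-hand side holds two molecules, an open-chain diene and dinitrogen. The changes in bonding are the same for both members. C8-N2 and C3-N1 are lost, which opens the ring and separates N1 and N2 from the carbon chain. N1-N2, a double bond on the left-hand side, is a triple bond on the right-hand side. C8-C4 rises to a double bond, C5-C3 rises to a double bond, and C4-C5 drops to a single bond. The changed group is bonded to C5 on each side. C5 is itself an atom whose bonds change, as an end of C4-C5 and of C5-C3, and it stands next to C3, the atom bonded to N1 on the left-hand side. On the right-hand side the group sits on an inner carbon of the diene, beside the methylene end C3.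

Reaction energies are ranked with their signs, the more negative being the lower, and not ranked at 1.0 kcal/mol or less apart; structures are not part of the comparison: reactants and products are those optimised at B3LYP-D3(BJ)/def2-SVP for both levels; what is compared throughout is the electronic reaction energy in the gas phase; for both members the reaction energy is taken between the separate, relaxed molecules of the two sides, right-hand side less left-hand side.

The trifluoroacetyl member's reaction energy at M06-2X/def2-TZVP amounts to -34.0 kcal/mol, the cyclopropyl member's to -33.0 kcal/mol, 1.0 kcal/mol from each other: no lower member is named.

The trifluoroacetyl member has a reaction energy of -33.1 kcal/mol at ωB97M-V/def2-TZVP, the cyclopropyl member one of -31.7 kcal/mol; the two differ by 1.4 kcal/mol, with the trifluoroacetyl member the lower.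

Run the cyclopropyl member's reaction forwards and the trifluoroacetyl member's backwards, on paper: the energy of that exchange is the cyclopropyl member's reaction energy less the trifluoroacetyl member's.

The trifluoroacetyl member's reaction energy shifts by +0.9 kcal/mol between M06-2X/def2-TZVP and ωB97M-V/def2-TZVP; the cyclopropyl member's shifts by +1.3 kcal/mol; that takes the difference from +1.0 kcal/mol to +1.4 kcal/mol: a change of 0.4 kcal/mol.

For 315 counted pairs from 253 reactions of the class, this change of level shifts a reaction energy by 1.2 kcal/mol and the difference within a pair by 0.3 kcal/mol, median sizes; in eight pairs out of ten the difference changes by at most 0.6 kcal/mol; 227 pairs can be ranked at M06-2X/def2-TZVP, and at ωB97M-V/def2-TZVP the ranking is unchanged in 211, reversed in none and lost, as too close, in 16; this pair was itself counted for the class.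

For one more pair from the class, the difference at ωB97M-V/def2-TZVP can be put equal to the one at M06-2X/def2-TZVP, a rule that is off by 0.6 kcal/mol or less eight times out of ten; the ranking is kept in 211 of 227 ranked pairs; one reaction energy alone shifts by 1.2 kcal/mol in the median, at least double the 0.3 kcal/mol of a difference; the counts compare one setting with the other and give no verdict on either level.

This pair: a change of 0.4 kcal/mol in the difference, within the 0.6 kcal/mol that covers eight pairs in ten; and a ranking is possible at ωB97M-V/def2-TZVP (the trifluoroacetyl member lower) but not at M06-2X/def2-TZVP.

How often such an estimate holds was counted on some computed cases of the class; for further cases it may hold less often.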